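I start with what is drawn. The reaction is `C[S@@:2](=O)[O:9][CH2:4][C:3]#[C:5]c1cccc(Cl)c1>>C[S@@:2](=O)(=[O:9])[C:5](c1cccc(Cl)c1)=[C:3]=[CH2:4]`. S2 carries a methyl group and a terminal oxygen. O9 links S2 to the methylene carbon C4. C4 is bonded to the alkyne carbon C3. C5, the other alkyne carbon, carries the aryl ring. C5-S2 forms. C4-O9 breaks. C3-C4 and O9-S2 each rise to a double bond, and C3-C5 drops from a triple to a double bond. The reacting atoms form a ring of five atoms at the transition state.

That drawing is the 3-chlorophenyl member. The other member starts from `COc1ccc([C:5]#[C:3][CH2:4][O:9][S@:2](C)=O)cc1`. Its aryl group on C5 is the 4-methoxyphenyl group. That is the one change. It sits directly on C5, an atom that gains a bond.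

The forecaster pictured O9 departing from C4 with S2 only beginning to bind C5. From the structures alone one would expect the fragment C4-C3-C5 to carry some cationic character at the transition state. The forecaster reasoned that the 4-methoxyphenyl group would stabilize positive charge developing at C5. It argued that the 3-chlorophenyl group would slightly destabilize that polar transition state. The forecaster concluded that the 4-methoxyphenyl member would have the lower barrier by a margin that would come from electronics.

What follows is electronic energy at ωB97M-V/def2-TZVP on geometries from B3LYP-D3(BJ)/def2-SVP in the gas phase wherever nothing else is named, with each barrier counted from the reactant at its lowest located minimum. The blind forecast that the 4-methoxyphenyl member would have the lower barrier does not hold: the barrier in electronic energy above the reactant at its lowest located minimum at ωB97M-V/def2-TZVP//B3LYP-D3(BJ)/def2-SVP in the gas phase for the 3-chlorophenyl member, 27.9 kcal/mol, is lower than that for the 4-methoxyphenyl member, 34.9 kcal/mol. On the size of the gap, the blind forecast of 1.5 kcal/mol for the gap by which the 4-methoxyphenyl member would lie below the other, both barriers taken in electronic energy above the reactant at its lowest located minimum at ωB97M-V/def2-TZVP//B3LYP-D3(BJ)/def2-SVP in the gas phase, came out 8.5 kcal/mol too large. I fix the step from one member to the other. The barrier in electronic energy above the reactant at its lowest located minimum at ωB97M-V/def2-TZVP//B3LYP-D3(BJ)/def2-SVP in the gas phase of the 4-methoxyphenyl member lies 7.0 kcal/mol above that of the 3-chlorophenyl member.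

Now I look at each transition state, one bond at a time. I take the bond that forms at C5, the atom with the varied group. C5-S2 at the transition state of the 3-chlorophenyl member, 1.95 Å, is shorter than that bond at the transition state of the 4-methoxyphenyl member, 2.39 Å. Then I take the bond that breaks. C4-O9 at the transition state of the 3-chlorophenyl member, 1.60 Å, is shorter than that bond at the transition state of the 4-methoxyphenyl member, 1.97 Å.

Bond orders are Wiberg bond orders in the IAO basis, at B3LYP-D3(BJ)/def2-SVP. I ask how far the two bonds have come. The mean share of their change in bond order that the two forming and breaking bonds have made at the transition state of the 3-chlorophenyl member, 54%, is larger than that at the transition state of the 4-methoxyphenyl member, 46%. Each member now gets its own look. At the transition state of the 3-chlorophenyl member, C5-S2 is further along than C4-O9. At the transition state of the 4-methoxyphenyl member, C4-O9 is further along than C5-S2. The forecaster's picture of O9 departing with S2 only beginning to bind C5 does not hold for the 3-chlorophenyl member.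

How evenly do the two bonds change? The synchronicity at the transition state of the 4-methoxyphenyl member, 0.79, is larger than that at the transition state of the 3-chlorophenyl member, 0.46. Where on the path do the saddle points sit? The transition state is central in both members. Where does the step end? The reaction energy in electronic energy between the separate, relaxed molecules of the two sides at ωB97M-V/def2-TZVP//B3LYP-D3(BJ)/def2-SVP in the gas phase for the 3-chlorophenyl member, -11.2 kcal/mol, and that for the 4-methoxyphenyl member, -10.7 kcal/mol, are about the same.

I look at one last pair of barriers. The barrier in electronic energy above the reactant at its lowest located minimum at B3LYP-D3(BJ)/def2-SVP in the gas phase for the 3-chlorophenyl member, 33.4 kcal/mol, and that for the 4-methoxyphenyl member, 34.4 kcal/mol, are about the same.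

Does the C4-O9 distance at the transition state go along with the barrier here?

In this pair the lower barrier in electronic energy above the reactant at its lowest located minimum at ωB97M-V/def2-TZVP//B3LYP-D3(BJ)/def2-SVP in the gas phase goes with the shorter C4-O9 distance at the transition state.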